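`CN(C)C(=O)[CH2:3][C:5](=O)[N:2]=[N+:4]=[N-:7]`

The question is what exchanging the dimethylcarbamoyl group on C3 for a phenoxy group does to the barrier and the transition state of this loss of dinitrogen from an acyl azide.

Both molecules have the same reacting core. C5 is a carbonyl carbon that carries the azide chain N2, N4, N7 on one side and the methylene carbon C3 on the other. In the dimethylcarbamoyl member, `CN(C)C(=O)[CH2:3][C:5](=O)[N:2]=[N+:4]=[N-:7]`, C3 bears the carbonyl of a dimethylamide group. In the phenoxy member, `[N-:7]=[N+:4]=[N:2][C:5](=O)[CH2:3]Oc1ccccc1`, C3 bears the oxygen of a phenoxy group. The change thus sits directly on a reacting atom. C3-N2 forms, while C3-C5 and N2-N4 break. C5-N2 gains double-bond character, and N4 and N7 leave as dinitrogen.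

The forecaster pictured C3 as a bridging carbon with a small positive character. It reasoned that groups donating density into C3 should stabilise that bridge. It argued that the lone pairs of the phenoxy oxygen would feed C3. It thought that the amide carbonyl would deplete C3 and make the migrating pair less available. The forecaster concluded that the phenoxy member should have the lower barrier, and it guessed a size for the gap.

Unless something else is named, an energy here is an electronic energy at ωB97M-V/def2-TZVP on geometries from B3LYP-D3(BJ)/def2-SVP in the gas phase, and a barrier is counted from the reactant at its lowest located minimum. Now the two barriers: the blind forecast that the phenoxy member would have the lower barrier does not hold: the barrier in electronic energy above the reactant at its lowest located minimum at ωB97M-V/def2-TZVP//B3LYP-D3(BJ)/def2-SVP in the gas phase for the dimethylcarbamoyl member, 27.9 kcal/mol, is lower than that for the phenoxy member, 29.6 kcal/mol. The blind forecast of 2.0 kcal/mol for the gap by which the phenoxy member would lie below the other, both barriers taken in electronic energy above the reactant at its lowest located minimum at ωB97M-V/def2-TZVP//B3LYP-D3(BJ)/def2-SVP in the gas phase, came out 3.7 kcal/mol too large. In the calculation, the barrier in electronic energy above the reactant at its lowest located minimum at ωB97M-V/def2-TZVP//B3LYP-D3(BJ)/def2-SVP in the gas phase of the dimethylcarbamoyl member lies 1.7 kcal/mol below that of the phenoxy member.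

Now to the two transition states. The bond orders are of Wiberg's kind, in the IAO basis, at B3LYP-D3(BJ)/def2-SVP. In the computed structures, the transition state is early in both members.

The varied group sits on C3. The bond to ask about next is C3-C5, the one that C3 gives up. C3-C5 at the transition state of the phenoxy member, 1.64 Å, is longer than that bond at the transition state of the dimethylcarbamoyl member, 1.59 Å. The other bond at C3 is the forming one: C3-N2 at the transition state of the dimethylcarbamoyl member, 2.18 Å, is shorter than that bond at the transition state of the phenoxy member, 2.23 Å. The third bond in play starts from N2, the atom that receives C3: N2-N4 at the transition state of the phenoxy member, 1.77 Å, is shorter than that bond at the transition state of the dimethylcarbamoyl member, 1.81 Å.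

How far each bond has come in its change is the next question. The two members are about the same in the share of its change in bond order that C3-N2 has made, the share of its change in bond order that C3-C5 has made and the share of its change in bond order that N2-N4 has made, all at the transition state. For the dimethylcarbamoyl member, N2-N4 is further along than C3-N2 at the transition state of the dimethylcarbamoyl member, and at the transition state of the dimethylcarbamoyl member, C3-C5 is less advanced than N2-N4. The two bonds at C3 compare as follows: at the transition state of the dimethylcarbamoyl member, C3-C5 and C3-N2 are about equally far along. Turning to the phenoxy member, at the transition state of the phenoxy member, N2-N4 is further along than C3-N2, and at the transition state of the phenoxy member, N2-N4 is further along than C3-C5.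

The step ends in the isocyanates `CN(C)C(=O)CN=C=O` and `O=C=NCOc1ccccc1`, each beside dinitrogen. For these two ends, the reaction energy in electronic energy between the separate, relaxed molecules of the two sides at ωB97M-V/def2-TZVP//B3LYP-D3(BJ)/def2-SVP in the gas phase for the phenoxy member, -57.0 kcal/mol, is lower than that for the dimethylcarbamoyl member, -54.4 kcal/mol.

The geometry optimisation supplies its own pair of barriers: the barrier in electronic energy above the reactant at its lowest located minimum at B3LYP-D3(BJ)/def2-SVP in the gas phase for the phenoxy member, 36.0 kcal/mol, and that for the dimethylcarbamoyl member, 35.8 kcal/mol, are about the same.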